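Exam question: the two molecules `C=[N+]([O-])c1ccccc1` and `C#CC` can join in two orientations; which of the two ring closures has the smaller barrier, and in what do their transition states differ?

Both paths start from the same pair. In `c1ccc([N+:1](=[CH2:6])[O-:7])cc1` the nitrogen N1 carries a phenyl group, is doubly bonded to the methylene carbon C6 and singly bonded to the oxygen O7. In `C[C:4]#[CH:3]` the triple bond joins C4, which bears the methyl group, to C3, which bears a hydrogen. The reacting ends are C6 and O7 on one side, C3 and C4 on the other, and they can pair in two ways. What differs between the paths is which alkyne carbon goes to which end.

On the substituted carbon at carbon path, `c1ccc([N+:1](=[CH2:6])[O-:7])cc1.C[C:4]#[CH:3]>>C[C:4]1=[CH:3][O:7][N:1](c2ccccc2)[CH2:6]1`, the methyl-bearing C4 bonds to C6 and C3 bonds to O7: C6-C4 and O7-C3 are the new bonds. On the substituted carbon at oxygen path, `c1ccc([N+:1](=[CH2:6])[O-:7])cc1.C[C:4]#[CH:3]>>C[C:4]1=[CH:3][CH2:6][N:1](c2ccccc2)[O:7]1`, the pairing is crossed: C6-C3 and O7-C4 are the new bonds. On each path two bonds form, C6-N1 drops to a single bond, and the triple bond between C3 and C4 becomes a double bond. Both products are rings of five atoms holding N1, O7, C6, C3 and C4, with the phenyl group still on N1. In `C[C:4]1=[CH:3][O:7][N:1](c2ccccc2)[CH2:6]1` the ring carbon next to O7 bears a hydrogen, and in `CC1=CCN(c2ccccc2)O1` it bears the methyl group.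

Progress along each path can be read from bond orders: here the bond orders are of Wiberg's kind, in the IAO basis, at B3LYP-D3(BJ)/def2-SVP. Three things are open. How far have the new bonds come at each transition state? How high is each barrier? And in what do the two transition states differ?

At each transition state the reacting atoms form a ring of five atoms. Take the substituted carbon at carbon path and its two new bonds. C6-C4 stands at 33% of its change in bond order at the transition state of the substituted carbon at carbon path, and O7-C3 stands at 26% of its change in bond order. Now the crossed pairing, with its own two new bonds. C6-C3 stands at 33% of its change in bond order at the transition state of the substituted carbon at oxygen path, and O7-C4 stands at 23% of its change in bond order.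

Both paths leave the same two molecules, and their heights can be set side by side. The level is ωB97M-V/def2-TZVP//B3LYP-D3(BJ)/def2-SVP in the gas phase and the energies are given in electronic energy, unless something else is named; a barrier is counted from the separated molecules. With that convention, going from the substituted carbon at carbon path to the substituted carbon at oxygen path lowers the barrier in electronic energy above the separated molecules at ωB97M-V/def2-TZVP//B3LYP-D3(BJ)/def2-SVP in the gas phase by 2.7 kcal/mol, from 13.0 kcal/mol to 10.3 kcal/mol. On these two barriers, the substituted carbon at oxygen path is favoured over the substituted carbon at carbon path, of the paths computed.

What sets the two transition states apart? Where do they stand along the path? In the calculation, the transition state is early in both paths. How much of the bond change has been made by that point? Here, the mean share of their change in bond order that the two forming bonds have made at the transition state of the substituted carbon at carbon path, 29%, and that at the transition state of the substituted carbon at oxygen path, 28%, are about the same. And how evenly are the two new bonds made? The synchronicity at the transition state of the substituted carbon at carbon path, 0.89, is larger than that at the transition state of the substituted carbon at oxygen path, 0.82.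

The two ring products remain to be set beside each other: the reaction energy in electronic energy between the separate, relaxed molecules of the two sides at ωB97M-V/def2-TZVP//B3LYP-D3(BJ)/def2-SVP in the gas phase on the substituted carbon at carbon path, -51.2 kcal/mol, is higher than that on the substituted carbon at oxygen path, -54.5 kcal/mol. For the same two transition states the calculation also finds that the barrier in electronic energy above the separated molecules at B3LYP-D3(BJ)/def2-SVP in the gas phase on the substituted carbon at carbon path, 7.8 kcal/mol, is higher than that on the substituted carbon at oxygen path, 5.3 kcal/mol.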